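The bonds to be made and broken are named by the atom labels of `C[c:10]1[n:11][n:2][cH:9][n:1][n:4]1.CC[C:5](C)=[CH2:8]>>CC[C@@:5]1(C)[C@:10]2(C)[N:11]=[N:2][C@@H:9]([N:1]=[N:4]2)[CH2:8]1`. The step drawn here, read from left to right, is a Diels-Alder reaction of an azine with an alkene. Two bonds form, C10-C5 and C9-C8, and each joins a ring carbon of the azine to a carbon of the alkene. No bond breaks in this step; seven bonds change their order. The azine is a tetrazine, a six-membered ring of four nitrogen atoms and two carbon atoms. The ring runs C10, N11, N2, C9, N1, N4 and back to C10, so the two carbons stand opposite each other, each between two nitrogens. C10 carries a methyl group and C9 carries a hydrogen. The alkene has a terminal double bond between C5 and C8. C5 carries a methyl group and an ethyl group, and C8 is a methylene end. The carbon with two substituents, C5, bonds to the methyl-bearing C10, and the methylene end C8 bonds to the hydrogen-bearing C9. In the azine, C10-N4, C10-N11, N1-C9 and N2-C9 each drop to a single bond, and N4-N1 and N11-N2 each rise to a double bond. In the alkene, C5-C8 drops to a single bond. The product is bicyclic: C10 and C9 are its bridgeheads, joined by three two-atom bridges, N11-N2, N4-N1 and C5-C8. C10 now bears its methyl group, N4, N11 and C5; C9 bears its hydrogen, N1, N2 and C8; C5 bears its methyl and ethyl groups, C10 and C8. Both barriers are electronic energies in the gas phase, counted from the separated molecules, on geometries from B3LYP-D3(BJ)/def2-SVP. This step's barrier is 10.4 kcal/mol at B3LYP-D3(BJ)/def2-SVP and 14.2 kcal/mol at B3LYP-D3(BJ)/def2-TZVP: it moves by +3.8 kcal/mol. That move has a median of +4.3 kcal/mol in its class (221 steps computed alike) and runs from +3.6 kcal/mol to +5.5 kcal/mol in eight of ten: this step lies inside that span. A next step of this class computed alike: its barrier at B3LYP-D3(BJ)/def2-SVP plus the class's median, give or take 1.2 kcal/mol, is what to expect at B3LYP-D3(BJ)/def2-TZVP: it held in eight of ten or more of these steps. On this step itself 10.4 kcal/mol with the median added gives 14.7 kcal/mol, 0.5 kcal/mol from the 14.2 kcal/mol at B3LYP-D3(BJ)/def2-TZVP: within that allowance.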